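`C/[N+:5]([CH2-:3])=[CH:1]\C.C[C:2]#[C:6]c1ncco1`

Let me start you on a ring of five atoms, the reacting atoms at the saddle point: N5, C1, C2, C6 and C3. Where do they come from? Here is the step as drawn: `C/[N+:5]([CH2-:3])=[CH:1]\C.C[C:2]#[C:6]c1ncco1>>C[N:5]1[CH2:3][C:6](c2ncco2)=[C:2](C)[C@H:1]1C`. On the left you see N5 with a positive formal charge, a methyl group, a double bond to C1 and a single bond to C3, and C3 is a methylene end with a negative formal charge. C1 carries a methyl group too. The other partner is an alkyne: C2 holds a methyl group, C6 holds the oxazole ring, and a triple bond joins them. Now read the right side. Which bonds must form? Two: C1-C2 and C3-C6. C1-N5 drops to a single bond, and C2-C6 stands as a double bond inside a ring of five atoms. As drawn, from left to right, this step is a 1,3-dipolar cycloaddition of an azomethine ylide to an alkyne.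

The saddle point and the minima on both sides were optimised at B3LYP-D3(BJ)/def2-SVP in the gas phase, and each other level you meet today is a single point on those geometries. Two questions are open for you: how high is the barrier at the geometry's own level, and what number does each other level give? Unless something else is named, an energy here is an electronic energy at B3LYP-D3(BJ)/def2-SVP in the gas phase and a barrier is counted from the complex of the two partners. The calculation gives a barrier of 2.6 kcal/mol at B3LYP-D3(BJ)/def2-SVP in the gas phase, in electronic energy, above the complex of the two partners. For the whole step it finds a -78.8 kcal/mol reaction energy at B3LYP-D3(BJ)/def2-SVP in the gas phase, in electronic energy, between the minima at the two ends of the path.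

Next, what do you get when you change the basis set and keep everything else? On those geometries you get a barrier of 2.7 kcal/mol at B3LYP-D3(BJ)/def2-TZVP//B3LYP-D3(BJ)/def2-SVP in the gas phase, in electronic energy, above the complex of the two partners. Alongside that barrier stands a -73.8 kcal/mol reaction energy at B3LYP-D3(BJ)/def2-TZVP//B3LYP-D3(BJ)/def2-SVP in the gas phase, in electronic energy, between the minima at the two ends of the path. How far apart are the two barriers? With B3LYP-D3(BJ)/def2-SVP as the reference, B3LYP-D3(BJ)/def2-TZVP//B3LYP-D3(BJ)/def2-SVP moves the barrier, counted from the complex of the two partners, by no more than 0.1 kcal/mol, in electronic energy in the gas phase: the two values count as about the same.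

Now change the functional, with the basis set you started with. What comes out for the step? On the same geometries the answer is a barrier of 1.4 kcal/mol at PBE0-D3(BJ)/def2-SVP//B3LYP-D3(BJ)/def2-SVP in the gas phase, in electronic energy, above the complex of the two partners. The whole step comes to a -89.5 kcal/mol reaction energy at PBE0-D3(BJ)/def2-SVP//B3LYP-D3(BJ)/def2-SVP in the gas phase, in electronic energy, between the minima at the two ends of the path. And the shift against the geometry's own level? With B3LYP-D3(BJ)/def2-SVP as the reference, PBE0-D3(BJ)/def2-SVP//B3LYP-D3(BJ)/def2-SVP gives a barrier, counted from the complex of the two partners, that is 1.2 kcal/mol lower, in electronic energy in the gas phase. Outside that comparison, ωB97M-V/def2-TZVP, which benchmarks usually find more accurate, gives this step a reaction energy of -85.0 kcal/mol on the same geometries.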